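Which bonds have to be made and broken to turn the left side of `Br[C:8]#[N+:2][O-:9].CC[C:5]#[C:6]C(=O)OC>>CC[c:5]1[o:9][n:2][c:8](Br)[c:6]1C(=O)OC` into the right side?

Two bonds have to be made, C8-C6 and O9-C5, and the triple bonds C8-N2 and C6-C5 have to give up their triple character, each ending as a ring bond.

The step drawn here, read from left to right, is a 1,3-dipolar cycloaddition of a nitrile oxide to an alkyne.

The nitrile oxide is `[O-:9][N+:2]#[C:8]Br`, a chain of three heavy atoms plus bromine. Bromine sits on C8, C8 is joined by its triple bond to N2, which bears a formal positive charge, and N2 is joined to O9, which bears a formal negative charge. Its partner is the alkyne `CC[C:5]#[C:6]C(=O)OC`. There C5 carries an ethyl group and C6 carries a methyl ester group, attached through the carbonyl carbon.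

On the product side stands one molecule, `CC[c:5]1[o:9][n:2][c:8](Br)[c:6]1C(=O)OC`, with a ring of five atoms: O9, N2, C8, C6 and C5. N2 and O9 carry formal charges on the left side alone. The new bond C8-C6 links the bromine-bearing carbon to the ester-bearing carbon, and the new bond O9-C5 links the oxygen to the ethyl-bearing carbon.

Both levels are run on one set of geometries, from B3LYP-D3(BJ)/def2-SVP; each reaction energy is taken between the separate, relaxed molecules of the two sides; the comparison is of electronic energies in the gas phase.

At B3LYP-D3(BJ)/def2-SVP this step's reaction energy is -93.1 kcal/mol; at ωB97M-V/def2-TZVP it is -97.3 kcal/mol; the shift is -4.2 kcal/mol.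

In this class, with 231 steps counted, the same change of level shifts the reaction energy by -3.5 kcal/mol in the median, by -4.5 kcal/mol to -2.6 kcal/mol in eight of ten; this step is among those counted and lies inside that span.

On a further step of the class, the estimate of the reaction energy at ωB97M-V/def2-TZVP is the value at B3LYP-D3(BJ)/def2-SVP less 3.5 kcal/mol, allowing 1.0 kcal/mol (how far the span above reaches from its median); the margin tells how well the one level can stand in for the other in this class, not how accurate either is.

Applied to this step, the rule turns -93.1 kcal/mol into -96.6 kcal/mol (less 3.5 kcal/mol), where ωB97M-V/def2-TZVP gives -97.3 kcal/mol, a gap of 0.7 kcal/mol, inside the margin.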